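`C[C:8](C)=[CH:5]C[C:3]#[C:1]N`

Four atoms carry the whole change: C8, C5, C3 and C1, and at the saddle point these reacting atoms close into a ring of four atoms. In the reactant `C[C:8](C)=[CH:5]C[C:3]#[C:1]N` they belong to two separate units. C8, which bears two methyl groups, is doubly bonded to C5. C3 is triply bonded to C1, and C1 holds the amino group. A single methylene carbon links C5 to C3.

Which bonds have to change to reach `C[C:8]1(C)[C:1](N)=[C:3]2C[CH:5]21`? C8-C1 forms and C5-C3 forms. C8-C5 drops to a single bond. C1-C3, drawn triple at the start, is drawn double at the end. The methylene carbon stays bonded to C5 and to C3, so the product holds a small ring of three carbons joined along C5-C3 to a ring made of C8, C1, C3 and C5.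

At which level were the structures found? The saddle point and the minima on both sides of it were optimised at B3LYP-D3(BJ)/def2-SVP in the gas phase. The other levels are single points on those geometries.

How are the energies to be read? The convention comes once: unless something else is named, an energy here is an electronic energy at B3LYP-D3(BJ)/def2-SVP in the gas phase, and a barrier is counted from the minimum at the reactant end of the path.

How high is the climb at the geometry's own level, and what do the other two levels make of it? In the calculation, on the geometries optimised at B3LYP-D3(BJ)/def2-SVP, the saddle point's and those of the minima on both sides, the barrier in electronic energy above the minimum at the reactant end of the path in the gas phase comes to 57.6 kcal/mol at B3LYP-D3(BJ)/def2-SVP, 60.9 kcal/mol at B3LYP/def2-SVP and 59.1 kcal/mol at M06-2X/def2-TZVP.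

What lies at the far end of the path? At the geometry's own level the product minimum comes with a reaction energy of 32.4 kcal/mol in electronic energy between the minima at the two ends of the path at B3LYP-D3(BJ)/def2-SVP in the gas phase. With the dispersion term left out, the single points yield a reaction energy of 35.2 kcal/mol in electronic energy between the minima at the two ends of the path at B3LYP/def2-SVP//B3LYP-D3(BJ)/def2-SVP in the gas phase. The third level returns a reaction energy of 31.9 kcal/mol in electronic energy between the minima at the two ends of the path at M06-2X/def2-TZVP//B3LYP-D3(BJ)/def2-SVP in the gas phase.

What does the dispersion term by itself do to the barrier? Computed for this saddle point, at B3LYP-D3(BJ)/def2-SVP, in electronic energy, the D3(BJ) dispersion term lowers the barrier, counted from the minimum at the reactant end of the path, by 3.3 kcal/mol.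

And how does the number move when the third level takes the place of the geometry's own? For this step, going from B3LYP-D3(BJ)/def2-SVP to M06-2X/def2-TZVP//B3LYP-D3(BJ)/def2-SVP, in electronic energy in the gas phase, raises the barrier, counted from the minimum at the reactant end of the path, by 1.5 kcal/mol.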